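The reacting atoms of `C[Si:7](C)(C)[CH2:1][C:6](c1ccoc1)=[O:4]>>C[Si:7](C)(C)[O:4][C:6](c1ccoc1)=[CH2:1]` carry a trimethylsilyl group, on the methylene carbon C1, and a furan ring, on the carbonyl carbon C6. The step drawn here, read from left to right, is a 1,3-shift of a silyl group from carbon to oxygen. The left side is a ketone, `C[Si:7](C)(C)[CH2:1][C:6](=[O:4])c1ccoc1`: C6 bears a double bond to O4, a single bond to C1 and a single bond to a ring carbon of the furan, and one further carbon separates that ring carbon from the ring oxygen. C1 carries two hydrogens besides C6 and Si7, and Si7 carries three methyl groups besides C1. The right side is a silyl enol ether, `[CH2:1]=[C:6]([O:4][Si:7](C)(C)C)c1ccoc1`, isomeric with the ketone. The new bond is Si7-O4, and the bond that is gone is Si7-C1. C1-C6 rises to a double bond, and C6-O4 drops to a single bond. O4, a terminal oxygen on the left, bridges Si7 and C6 on the right. C1, bonded to silicon on the left, is a terminal methylene end on the right, joined to C6 and two hydrogens. The comparison is of electronic energies in the gas phase; a reaction energy is the difference between the reactant and the product, each at its lowest located minimum; one set of geometries, optimised at B3LYP-D3(BJ)/def2-SVP, serves both levels. From B3LYP-D3(BJ)/def2-SVP to ωB97M-V/def2-TZVP this step's reaction energy goes from -6.6 kcal/mol to -8.9 kcal/mol: a shift of -2.3 kcal/mol. In this class, with 203 steps counted, the same change of level shifts the reaction energy by -1.8 kcal/mol in the median, by -2.6 kcal/mol to -0.4 kcal/mol in eight of ten; this step, one of those counted, lies inside that span. For a further step of this class, take 1.8 kcal/mol off the value at B3LYP-D3(BJ)/def2-SVP, and the result estimates its reaction energy at ωB97M-V/def2-TZVP, with a margin of 1.4 kcal/mol, that span's farthest reach from its median; such a margin covers the move from one level to the other and says nothing of the error left at the second. This step by the rule: -6.6 kcal/mol less 1.8 kcal/mol comes to -8.4 kcal/mol; at ωB97M-V/def2-TZVP the calculation gives -8.9 kcal/mol, 0.5 kcal/mol away, inside the margin.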